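Take the bonds in `C[C:3](=[S:6])[O:4][c:1]1cccc(-c2ccc(Cl)cc2)c1>>C[C:3]([S:6][c:1]1cccc(-c2ccc(Cl)cc2)c1)=[O:4]`: C1-S6 has to form and C1-O4 has to break. As drawn, from left to right, this step is a 1,3 shift of an aryl group from oxygen to sulfur in O-aryl thiono compounds. Now read the two ends of the arrow with me. On the left, the ring carbon C1 holds O4, O4 is joined to C3, and C3 carries a methyl group and a double bond to S6. On the right, C1 holds S6, S6 is joined to C3, and C3 carries the same methyl group and a double bond to O4. So O4-C3 rises to a double bond and C3-S6 drops to a single bond. The second ring, with its chlorine, is drawn alike on both sides. You have one molecule on the left and one on the right.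

What do you want to ask of this step? How high is the saddle point between the two ends? From which point do you count that height? What becomes of the number when you change the level of theory or the medium? And where does the step lead?

Let us fix the convention. The setting, unless another is named: electronic energy, ωB97M-V/def2-TZVP//B3LYP-D3(BJ)/def2-SVP, the gas phase, with a barrier measured from the reactant at its lowest located minimum.

So, how high? The calculation gives a barrier of 43.6 kcal/mol in electronic energy above the reactant at its lowest located minimum at ωB97M-V/def2-TZVP//B3LYP-D3(BJ)/def2-SVP in the gas phase.

Is there another place to count from? The minimum at the reactant end of the path is a starting point of its own. Here you get a barrier of 43.7 kcal/mol in electronic energy above the minimum at the reactant end of the path at ωB97M-V/def2-TZVP//B3LYP-D3(BJ)/def2-SVP in the gas phase.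

Now keep the structures and change the level. What do you see side by side? With the saddle point and the minima on both sides kept as optimised at B3LYP-D3(BJ)/def2-SVP, the barrier in electronic energy above the reactant at its lowest located minimum in the gas phase comes to 41.9 kcal/mol at B3LYP-D3(BJ)/def2-SVP, 39.7 kcal/mol at B3LYP-D3(BJ)/def2-TZVP, 46.5 kcal/mol at M06-2X/def2-TZVP and 43.6 kcal/mol at ωB97M-V/def2-TZVP.

Set each one against the level of the geometry. Set against B3LYP-D3(BJ)/def2-SVP, B3LYP-D3(BJ)/def2-TZVP//B3LYP-D3(BJ)/def2-SVP lowers the barrier, counted from the reactant at its lowest located minimum, by 2.2 kcal/mol; both barriers are in electronic energy in the gas phase.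

And the next level in the row? Set against B3LYP-D3(BJ)/def2-SVP, M06-2X/def2-TZVP//B3LYP-D3(BJ)/def2-SVP raises the barrier, counted from the reactant at its lowest located minimum, by 4.6 kcal/mol; both barriers are in electronic energy in the gas phase.

Does the medium around the molecule move the number? Take the first solvent, with its two continuum models. At B3LYP-D3(BJ)/def2-SVP, in electronic energy, a conductor-like polarizable continuum model of acetonitrile in place of the gas phase moves the barrier, counted from the reactant at its lowest located minimum, by 0.3 kcal/mol: the two values count as about the same.

Here is the second model for that solvent. At B3LYP-D3(BJ)/def2-SVP, in electronic energy, the SMD (solvation model based on density) continuum model of acetonitrile in place of the gas phase moves the barrier, counted from the reactant at its lowest located minimum, by 0.4 kcal/mol: the two values count as about the same.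

Now turn to the other solvent. At B3LYP-D3(BJ)/def2-SVP, in electronic energy, a conductor-like polarizable continuum model of toluene in place of the gas phase moves the barrier, counted from the reactant at its lowest located minimum, by 0.2 kcal/mol: the two values count as about the same.

Its second model comes next. At B3LYP-D3(BJ)/def2-SVP, in electronic energy, the SMD (solvation model based on density) continuum model of toluene in place of the gas phase moves the barrier, counted from the reactant at its lowest located minimum, by 0.1 kcal/mol: the two values count as about the same.

Where does the step lead?

The step has a -11.7 kcal/mol reaction energy in electronic energy between the minima at the two ends of the path at ωB97M-V/def2-TZVP//B3LYP-D3(BJ)/def2-SVP in the gas phase.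

The path shows a -10.5 kcal/mol reaction energy in electronic energy between the minima at the two ends of the path at B3LYP-D3(BJ)/def2-SVP in the gas phase.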